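Take `[O:6]=[C:5]1[CH2:3][CH:8]=[C:7](F)[CH2:4]1` and look at what sits around the reacting atoms. The drawn ring has five atoms. C5 carries the carbonyl oxygen O6, and the methylene carbons C3 and C4 stand on either side of it. C3 is joined to C8, which bears one hydrogen. C4 is joined to C7, which bears the fluorine, and C7 and C8 share the ring's double bond.

What has to happen? C3-C5 and C4-C5 break, and C5 leaves with O6 as carbon monoxide, `[C-]#[O+]`. C3-C8 and C7-C4 rise to double bonds, C8-C7 drops to a single bond, and the four remaining carbons end up as the diene `C=CC(=C)F`.

What would a forecaster say from the structures alone? The forecaster reasoned that the two bonds to C5 would have to stretch before the diene conjugation and the carbon-oxygen triple bond repaid the cost. The forecaster assumed that the fluorine on C7 would neither help nor hinder the breaking bonds to any large degree. It expected no assistance at C3 or C4. For the products, the forecaster reasoned that losing two carbon-carbon bonds and the carbonyl double bond should outweigh the gain in diene conjugation and triple bonding. It expected the products to lie above the reactant.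

Now to the calculation. What follows is electronic energy at ωB97M-V/def2-TZVP on geometries from B3LYP-D3(BJ)/def2-SVP in the gas phase wherever nothing else is named, with each barrier counted from the reactant at its lowest located minimum. The saddle point gives you a barrier in electronic energy above the reactant at its lowest located minimum at ωB97M-V/def2-TZVP//B3LYP-D3(BJ)/def2-SVP in the gas phase that comes to 55.3 kcal/mol. The blind forecast of 52.0 kcal/mol for the barrier in electronic energy above the reactant at its lowest located minimum at ωB97M-V/def2-TZVP//B3LYP-D3(BJ)/def2-SVP in the gas phase came out 3.3 kcal/mol too low. Now the products: the calculation has a reaction energy of 21.9 kcal/mol in electronic energy between the separate, relaxed molecules of the two sides at ωB97M-V/def2-TZVP//B3LYP-D3(BJ)/def2-SVP in the gas phase. The blind forecast of 12.0 kcal/mol for the reaction energy in electronic energy between the separate, relaxed molecules of the two sides at ωB97M-V/def2-TZVP//B3LYP-D3(BJ)/def2-SVP in the gas phase came out 9.9 kcal/mol too low.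

Back to the saddle point, and to the question of which energy you mean. Zero-point energy is the energy of the vibrations that a molecule keeps even at absolute zero. Include it, and going from electronic energy to electronic energy with zero-point energy at B3LYP-D3(BJ)/def2-SVP in the gas phase lowers the barrier, counted from the reactant at its lowest located minimum, by 2.6 kcal/mol. That brings you to a barrier in electronic energy with zero-point energy above the reactant at its lowest located minimum at ωB97M-V/def2-TZVP//B3LYP-D3(BJ)/def2-SVP in the gas phase that comes to 52.7 kcal/mol.

What about enthalpy? Going from electronic energy to enthalpy at B3LYP-D3(BJ)/def2-SVP in the gas phase lowers the barrier, counted from the reactant at its lowest located minimum, by 2.2 kcal/mol. You now stand at a barrier in enthalpy above the reactant at its lowest located minimum at ωB97M-V/def2-TZVP//B3LYP-D3(BJ)/def2-SVP in the gas phase that comes to 53.1 kcal/mol.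

And free energy? Going from electronic energy to free energy (harmonic, 1 atm) at B3LYP-D3(BJ)/def2-SVP in the gas phase lowers the barrier, counted from the reactant at its lowest located minimum, by 3.0 kcal/mol. That gives a barrier in free energy (harmonic, 1 atm) above the reactant at its lowest located minimum at ωB97M-V/def2-TZVP//B3LYP-D3(BJ)/def2-SVP in the gas phase that comes to 52.3 kcal/mol.

How are the low modes treated? Going from electronic energy to free energy (low modes after Grimme, 1 atm) at B3LYP-D3(BJ)/def2-SVP in the gas phase lowers the barrier, counted from the reactant at its lowest located minimum, by 3.1 kcal/mol. The result is a barrier in free energy (low modes after Grimme, 1 atm) above the reactant at its lowest located minimum at ωB97M-V/def2-TZVP//B3LYP-D3(BJ)/def2-SVP in the gas phase that comes to 52.2 kcal/mol.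

Last comes the standard state. With the low modes after Grimme you read a barrier in free energy (low modes after Grimme, 1 M) above the reactant at its lowest located minimum at ωB97M-V/def2-TZVP//B3LYP-D3(BJ)/def2-SVP in the gas phase that comes to 52.2 kcal/mol. With the harmonic treatment you read a barrier in free energy (harmonic, 1 M) above the reactant at its lowest located minimum at ωB97M-V/def2-TZVP//B3LYP-D3(BJ)/def2-SVP in the gas phase that comes to 52.3 kcal/mol.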